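The one bond that has to be broken in `C1CCC([C@@H:6]2[CH:8]=[CH:3][S:4]2)C1>>C1CCC(/[CH:6]=[CH:8]/[CH:3]=[S:4])C1` is S4-C6, and no bond between atoms previously unconnected has to be made.
The step drawn here, read from left to right, is a four-electron ring opening of a 2H-thiete.
The reactant holds a four-membered ring of one sulfur and three carbon atoms.
Within it, C3 and C8 share a double bond and carry one hydrogen each, while S4 joins C3 to C6.
C6 is the saturated ring carbon, a stereocentre, and bears one hydrogen and the cyclopentyl group.
Cutting S4-C6 opens the ring to a chain, leaving S4 at its end, bonded to C3 alone.
S4-C3 rises to a double bond, C3-C8 drops to a single bond, and C8-C6 rises to a double bond, drawn E, and C6 is no longer a stereocentre.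
Geometries from B3LYP-D3(BJ)/def2-SVP; on them electronic energies in the gas phase, barriers from the reactant at its lowest located minimum.
+1.8 kcal/mol: by so much this step's barrier moves from B3LYP/def2-SVP, 20.1 kcal/mol, to B3LYP-D3(BJ)/def2-SVP, 21.9 kcal/mol.
That move has a median of +0.2 kcal/mol in its class (106 steps computed alike) and runs from -0.5 kcal/mol to +0.7 kcal/mol in eight of ten: this step lies over the upper end of that span.
The class's median move, +0.2 kcal/mol, is slight, and the allowance is what counts; for a next step of this class computed alike, add the class's median to its barrier at B3LYP/def2-SVP and allow 0.7 kcal/mol either way for the barrier at B3LYP-D3(BJ)/def2-SVP: the sum lay that near in eight of ten or more of the steps counted.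
With no median added, this step's two barriers, 20.1 kcal/mol and 21.9 kcal/mol, are 1.8 kcal/mol apart; with the median added the sum reads 20.3 kcal/mol and misses by 1.6 kcal/mol: outside the allowance.
The 106 steps counted include this step.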